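Let us put the step on the board: `CS(=O)(=O)[N:3]=[N+:1]=[N-:9].COC[C:5](C)=[CH2:4]>>COC[C@:5]1(C)[N:9]=[N:1][N:3](S(C)(=O)=O)[CH2:4]1`. Partner A is `CS(=O)(=O)[N:3]=[N+:1]=[N-:9]`, which bears N1, N3 and N9, and partner B is `[CH2:4]=[C:5](C)COC`, which bears C4 and C5.

We start with the frontier orbitals, and for partner A the calculation places the HOMO of partner A at -8.2 eV at B3LYP-D3(BJ)/def2-SVP and the LUMO of partner A at -2.1 eV at B3LYP-D3(BJ)/def2-SVP. Partner B comes with the HOMO of partner B at -7.0 eV at B3LYP-D3(BJ)/def2-SVP and the LUMO of partner B at 0.2 eV at B3LYP-D3(BJ)/def2-SVP. Which pairing of an occupied with an empty orbital lies closer? The gap from the HOMO of partner A to the LUMO of partner B at B3LYP-D3(BJ)/def2-SVP, 8.4 eV, is larger than the gap from the HOMO of partner B to the LUMO of partner A at B3LYP-D3(BJ)/def2-SVP, 5.0 eV.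

Now the structures. The step drawn here, read from left to right, is a 1,3-dipolar cycloaddition of an azide to an alkene.

N3 carries the methanesulfonyl group. C5 carries a methyl group and a methoxymethyl group, and C4 is a methylene end. Two bonds have to form, N3-C4 and N9-C5. C4-C5 drops to a single bond, and so does N3-N1. The product is drawn with a five-membered ring.

What do the two new bonds look like at the saddle point? The optimised structure has a single imaginary frequency of 386i cm-1, and N3-C4 at the transition state, 2.19 Å, and N9-C5, 2.16 Å, are about the same. For comparison, the ring at the close of the path has N3-C4 at 1.48 Å at the product end of the path and N9-C5 at 1.50 Å.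

Lengths alone leave us wanting bond orders and charges, and the charges are IAO charges and the bond orders are of Wiberg's kind, in the IAO basis, at B3LYP-D3(BJ)/def2-SVP. How far has each new bond come? The bond order of N3-C4 at the transition state, 0.32, and that of N9-C5, 0.33, are about the same. On average the two forming bonds stand at 34% of their change in bond order at the transition state. And the two bonds that become single? At the saddle point we read a C4-C5 bond order of 1.52 and an N3-N1 bond order of 1.34.

Where between the two ends does this put the transition state? This is an early transition state, and along the path the bonds change in one stage.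

Back to the orbitals: which partner gives electrons? Partner B has given up 0.12 e of charge at the transition state, and partner A has taken up 0.12 e of charge at the transition state.

We come to the height of the step. Energies are given in free energy (low modes after Grimme, 1 atm) at ωB97X-D/def2-TZVP//B3LYP-D3(BJ)/def2-SVP in the gas phase and a barrier is counted from the separated molecules, unless something else is named. How high is the climb? The calculation gives a 37.9 kcal/mol barrier at ωB97X-D/def2-TZVP//B3LYP-D3(BJ)/def2-SVP in the gas phase, in free energy (low modes after Grimme, 1 atm), above the separated molecules. And where does the step end? The computed profile closes with a reaction energy of -9.5 kcal/mol at ωB97X-D/def2-TZVP//B3LYP-D3(BJ)/def2-SVP in the gas phase, in free energy (low modes after Grimme, 1 atm), between the separate, relaxed molecules of the two sides.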